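A: The forecaster had the structures, the bonds that change, the level and the medium, and it saw no number of the calculation. The step in front of it was `COC(=O)[C:1](=[CH2:4])/[CH:7]=[CH:6]/COC/[CH:3]=[CH:8]/C>>COC(=O)[C:1]1=[CH:7][C@@H:6]2COC[C@H:3]2[C@H:8](C)[CH2:4]1`

B: What can anyone read off that drawing?

A: The step drawn here, read from left to right, is an intramolecular Diels-Alder reaction.

A: A four-carbon chain runs from C4 through C1 and C7 to C6, with the ester group on C1. The double bond C8-C3 carries a methyl group on C8, and a three-atom tether with the ether oxygen in its middle links C3 to C6. Two bonds form: C6-C3 closes the five-membered ring that holds the oxygen, and C4-C8 closes the six-membered ring. C1-C7 rises to a double bond, while C4-C1, C7-C6 and C8-C3 each drop to a single bond.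

B: What barrier did the forecaster expect from those structures?

A: The forecaster reasoned that an ester group on an internal carbon and a plain alkyl group on the other double bond would make a poor electronic match. It argued that the tether would do nothing for the electronic barrier. It also argued that the trans fusion of the five-membered ring onto the new six-membered ring would add cost at the saddle point. The forecaster concluded that the barrier should stand above that of a better matched pair.

B: And the two new bonds?

A: The forecaster reasoned that the short tether would pull C6 and C3 together early, and that C6-C3 should be the shorter of the two. It expected C4-C8 to form later and to stay noticeably longer, with the methyl group on C8 and the ester group beside C4 slowing it.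

B: How far along did it place the saddle point?

A: The forecaster judged that both distances would stay in a range that made the transition state central.

B: Now the calculation. Start with the height of the step.

A: The convention comes with it: the level is ωB97M-V/def2-TZVP//B3LYP-D3(BJ)/def2-SVP in the gas phase and the energies are given in electronic energy, unless something else is named; a barrier is counted from the reactant at its lowest located minimum. In the calculation the step has a 25.0 kcal/mol barrier in electronic energy above the reactant at its lowest located minimum at ωB97M-V/def2-TZVP//B3LYP-D3(BJ)/def2-SVP in the gas phase. The blind forecast of 28.0 kcal/mol for the barrier in electronic energy above the reactant at its lowest located minimum at ωB97M-V/def2-TZVP//B3LYP-D3(BJ)/def2-SVP in the gas phase was 3.0 kcal/mol too high.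

B: And the two ends of the step?

A: Between them stands a reaction energy in electronic energy between the separate, relaxed molecules of the two sides at ωB97M-V/def2-TZVP//B3LYP-D3(BJ)/def2-SVP in the gas phase that comes to -39.3 kcal/mol.

B: What do the new bonds look like at the saddle point?

A: The optimised structure has C4-C8 at 2.31 Å at the transition state. The forecast of 2.38 Å for C4-C8 was 0.07 Å too long, which counts as a hit. The partner bond comes in with C6-C3 at 2.24 Å. The forecast of 2.15 Å for C6-C3 was 0.09 Å too short, which counts as a hit. On the product side the same two bonds show C4-C8 at 1.55 Å at the product end of the path and C6-C3 at 1.53 Å.

B: How far have they come in terms of bonding?

A: For that question, bond orders are Wiberg bond orders in the IAO basis and charges are IAO charges, at B3LYP-D3(BJ)/def2-SVP. The new bonds stand at a bond order of 0.33 for C4-C8 at the transition state and a bond order of 0.30 for C6-C3. Along the four-carbon chain the same point has a bond order of 1.49 for C4-C1, a bond order of 1.29 for C1-C7 and a bond order of 1.53 for C7-C6. The old double bond shows a bond order of 1.52 for C8-C3.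

B: And as a share of the whole change?

A: C4-C8 has made 34% of its change in bond order, and C6-C3 has made 31% of its change in bond order. The two forming bonds have made 32% of their change in bond order on average. The two bonds share a synchronicity of 0.96 at the transition state, and the path has a single stage. The blind forecast that the transition state would be central does not hold: the saddle point is early.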